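Start at the reactant end, with every bond still as drawn. The molecule is `C[S@@+:8]([CH2:1][CH:7]=[CH2:9])[CH-:5][N+:2](=O)[O-]`. Sulfur S8 carries a positive formal charge and three carbon groups: a methyl group, an allyl group attached through C1, and the carbon C5, which is drawn with a negative formal charge and bears the nitro group through N2. The allyl chain runs C1, C7, C9, with the double bond drawn between C7 and C9.

The product is `C[S:8][C@H:5]([CH2:9][CH:7]=[CH2:1])[N+:2](=O)[O-]`. Here S8 is neutral and keeps only its methyl group and C5. The allyl group now hangs on C5, and it is attached through C9, the other end of the chain. Reading the two drawings against each other gives the list of changes. C9-C5 forms. C1-S8 breaks. C7-C1 rises to a double bond, and C9-C7 drops to a single bond. The reacting atoms S8, C1, C7, C9 and C5 make up a ring of five atoms at the transition state, so the allyl group is handed round from sulfur to carbon within one molecule.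

That leaves the things a drawing cannot tell. Where on the way does the top of the hill lie? How high is it? And do the carbon-sulfur bond and the new carbon-carbon bond change together, or one after the other?

Two conventions are needed to follow the path. For the bonds, the bond orders are of Wiberg's kind, in the IAO basis. For the energies, unless something else is named, an energy here is an electronic energy at B3LYP-D3(BJ)/def2-SVP in the gas phase, and a barrier is counted from the minimum at the reactant end of the path.

The place to look at is the top of the path, and there the two things to watch are the gap between C9 and C5 and the grip that S8 still has on C1. In the calculation, at 29% of the stretch of the path in which the bonds change the electronic energy at B3LYP-D3(BJ)/def2-SVP in the gas phase is 3.4 kcal/mol above the minimum at the reactant end of the path, with C9-C5 at 2.59 Å (bond order 0.21), C1-S8 at 2.28 Å (0.46). As for the position of the top, the transition state comes at 29% of the stretch of the path in which the bonds change.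

The height of this top comes out as a 3.4 kcal/mol barrier in electronic energy above the minimum at the reactant end of the path at B3LYP-D3(BJ)/def2-SVP in the gas phase. A single-point energy on the same geometries gives a 9.9 kcal/mol barrier in electronic energy above the minimum at the reactant end of the path at ωB97M-V/def2-TZVP//B3LYP-D3(BJ)/def2-SVP in the gas phase.

Now move on past the top, toward the product end. The same two contacts are the ones to keep an eye on: how close has the free end of the allyl group come to the carbon next to the nitro group, and what is left between the sulfur and its former allyl carbon? The energy is worth reading there too. On that part of the way, at 75% of the stretch of the path in which the bonds change the electronic energy at B3LYP-D3(BJ)/def2-SVP in the gas phase is 14.6 kcal/mol below the minimum at the reactant end of the path, with C9-C5 at 1.87 Å (bond order 0.78), C1-S8 at 2.66 Å (0.11).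

What remains is the question of sequence for the bond that goes and the bond that comes, and the computed bond orders settle it: along the path C9-C5 lags behind C1-S8.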